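What does this step change, atom by atom, between its two sides?

Let us begin with the drawing: `C[Si:1](C)(C)[N:7]1CCC[C:2]1=[O:8]>>C[Si:1](C)(C)[O:8][C:2]1=[N:7]CCC1`. As drawn, from left to right, this step is a 1,3-shift of a silyl group from nitrogen to oxygen.

On the left stands a cyclic amide, a five-membered ring made of N7, the carbonyl carbon C2 and three methylene carbons. N7 carries the silyl group: Si1 bears three methyl groups and has N7 as its fourth partner. Next to N7 in the ring sits C2, which holds O8 by a double bond and has a ring methylene as its remaining neighbour; the other ring neighbour of N7 is a methylene as well. O8 is bonded to C2 alone.

On the right stands a cyclic silyl imidate. Si1-O8 is the new bond, and Si1-N7 is lost. N7-C2 rises to a double bond, and C2-O8 drops to a single bond. O8 links C2 and Si1 as a bridge between carbon and silicon. N7 has C2 and a ring methylene as its only partners, with nothing on it outside the ring.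

All energies are electronic energies in the gas phase; by reaction energy is meant the difference between the reactant and the product, each at its lowest located minimum; both levels are run on one set of geometries, from B3LYP-D3(BJ)/def2-SVP. From M06-2X/def2-TZVP to ωB97M-V/def2-TZVP this step's reaction energy goes from 3.6 kcal/mol to 4.3 kcal/mol; the shift is +0.7 kcal/mol. In this class, with 198 steps counted, the shift has its median at +0.9 kcal/mol; +0.5 kcal/mol to +1.4 kcal/mol holds eight of ten; among those counted, this step lies inside that span. Given a further step of the class, its reaction energy at M06-2X/def2-TZVP plus 0.9 kcal/mol stands for the one at ωB97M-V/def2-TZVP, usually to within 0.5 kcal/mol, as far as that span reaches from the median; the margin is on the shift between the two levels alone, not on how accurate either level is. On this step: 3.6 kcal/mol plus 0.9 kcal/mol gives 4.5 kcal/mol; the calculation at ωB97M-V/def2-TZVP has 4.3 kcal/mol, 0.2 kcal/mol away, inside the margin.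

How often such an estimate holds was counted on some computed cases of the class; for further cases it may hold less often.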